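`CC(C)/[CH:1]=[S+:6]/[O-:3].Fc1c(F)c(F)c([CH:2]=[CH2:4])c(F)c1F>>CC(C)[C@H:1]1[S:6][O:3][C@@H:2](c2c(F)c(F)c(F)c(F)c2F)[CH2:4]1`

`CC(C)/[CH:1]=[S+:6]/[O-:3].C1CC1[CH:2]=[CH2:4]>>CC(C)[C@@H:1]1[S:6][O:3][C@H:2](C2CC2)[CH2:4]1`

As drawn, from left to right, either reaction is a 1,3-dipolar cycloaddition of a sulfine (a thiocarbonyl oxide) to an alkene.

In both reactions the dipole is the same sulfine. Its carbon C1 carries an isopropyl group and a hydrogen and is doubly bonded to S6, which bears a formal positive charge; S6 is singly bonded to O3, which bears a formal negative charge. The ends of the dipole are C1 and O3, and S6 is its middle atom. The partner in each case is a terminal alkene with the double bond C4-C2, in which C4 is an unsubstituted methylene end and C2 carries one hydrogen and one group. Two bonds form in the same step: C1-C4 and O3-C2. C4-C2 drops to a single bond, and C1-S6 drops to a single bond. No atom leaves either molecule.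

The one group that is changed is attached directly to C2, an atom that gains a bond. In the pentafluorophenyl member it is a benzene ring carrying five fluorine atoms, joined to C2 through its sixth ring carbon. In the cyclopropyl member it is a saturated ring of three carbon atoms, joined to C2 through one of them. Each product is an uncharged saturated five-membered ring running C1, S6, O3, C2, C4 and back to C1, with the isopropyl group on C1, the changed group on C2 and a methylene at C4.

The zero of both barriers is the separated molecules; every barrier below is an electronic energy at B3LYP-D3(BJ)/def2-SVP; which barrier is the lower is said only for gaps over 1.0 kcal/mol; each structure is the one optimised in the gas phase, and the solvent model is laid on it by a single point.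

In the gas phase, the pentafluorophenyl member has a barrier of 3.8 kcal/mol and the cyclopropyl member one of 8.1 kcal/mol: the pentafluorophenyl member has the lower one, by 4.3 kcal/mol.

The barriers in a conductor-like polarizable continuum model of acetonitrile are 5.5 kcal/mol for the pentafluorophenyl member and 10.1 kcal/mol for the cyclopropyl member: the two lie 4.6 kcal/mol apart, and the pentafluorophenyl member has the lower barrier.

From the gas phase to the conductor-like model of acetonitrile the pentafluorophenyl member's barrier moves by +1.7 kcal/mol and the cyclopropyl member's by +2.0 kcal/mol; with its sign, as the cyclopropyl member's barrier less the pentafluorophenyl member's, the gap reads +4.3 kcal/mol and then +4.6 kcal/mol: a move of 0.3 kcal/mol.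

Across 436 counted pairs of 356 reactions in this class, a gap moves by 0.7 kcal/mol in the median where a barrier moves by 2.2 kcal/mol (sizes alone), and by 1.1 kcal/mol or less in eight pairs of ten; of the 297 pairs whose gap is called in the gas phase, the order is kept in the conductor-like model of acetonitrile by 252, turned round by none and too close to call for 45; this pair is one of those counted.

Should a further pair of this class come up, the gap in the conductor-like model of acetonitrile is estimated as the gap in the gas phase, plus or minus 1.1 kcal/mol in eight cases of ten; the barriers themselves move at least twice as far: 2.2 kcal/mol in the median against 0.7 kcal/mol; these numbers leave aside how near the continuum model comes to the truth.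

With 0.3 kcal/mol, the move of this pair's gap lies within the 1.1 kcal/mol that eight of ten keep; the order of the two holds, with the pentafluorophenyl member the lower in the gas phase as in the conductor-like model of acetonitrile.

How often such an estimate holds was counted on some computed cases of the class; for further cases it may hold less often.

Each member's transition state is the endo one; the exo paths are not compared here. The def2-SVP basis is too small for the bonds of oxidised sulfur. Outside that comparison, on the same geometries, the more reliable ωB97M-V/def2-TZVP gives gas-phase barriers of 16.4 kcal/mol for the pentafluorophenyl member and 20.1 kcal/mol for the cyclopropyl member.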